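What could the forecaster see, and what lay out of its reach? It had the two structures, the list of bonds that change, the level, the medium and the question. It had no number of the calculation. Nothing told it how long any bond is at the saddle point, how far the new bonds have come there, or how high the barrier stands.

Start with the structures. Partner A is `[cH:10]1[cH:2][n:9][n:1][cH:11][n:3]1`, which bears N1, C2, N3, N9, C10 and C11, and partner B is `[CH2:6]=[C:4](C)C(C)C`, which bears C4 and C6. The ring of partner A has six atoms, running C10, C2, N9, N1, C11, N3 and back to C10. C2 and C11 sit on either side of the nitrogen pair N9 and N1. Partner B has a double bond between C4 and C6. C6 is a methylene end, and C4 carries a methyl and an isopropyl group. C2-C6 and C11-C4 form, so two new bonds join partner B across the ring and a bicyclic product results. N9-N1 and C10-N3 each rise to a double bond. C6-C4, C2-N9, N1-C11, C10-C2 and C11-N3 each drop to a single bond.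

From these structures the forecaster reasoned that the three ring nitrogens would make partner A the acceptor. It thought that partner B would be a plain hydrocarbon donor. The forecaster reasoned that an unactivated alkene and a disrupted ring would both add to the barrier. It reasoned that C6 would carry the larger orbital coefficient and would meet C2 readily. The forecaster expected the substituted carbon C4 to bind C11 with more reluctance. C2-C6 should therefore be the clearly shorter contact, and C11-C4 should still be quite long. The forecaster judged that the transition state would lie roughly midway along the path and would count as central.

Now the checks, one at a time. Is there one crossing to make, or several? The path has a single stage. How near have the two carbons come at the top of that crossing? The optimised structure has C2-C6 at 2.06 Å at the transition state. For this contact, the forecast of 2.15 Å for C2-C6 is 0.09 Å longer than the calculated value and counts as a hit. The other forming contact comes out as C11-C4 at 2.22 Å. The forecast of 2.55 Å for C11-C4 is 0.33 Å longer than the calculated value. What scale do these distances need? The optimised minimum at the far end has C2-C6 at 1.56 Å at the product end of the path and C11-C4 at 1.59 Å.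

A distance tells how near two atoms are, and the amount of bonding is a separate question. Here the bond orders are of Wiberg's kind, in the IAO basis and the charges are IAO charges, at B3LYP-D3(BJ)/def2-SVP. The saddle point shows C2-C6 with a bond order of 0.47 at the transition state and C11-C4 with a bond order of 0.36. What has happened meanwhile to the old bonds? The calculation has N9-N1 with a bond order of 1.62 and C10-N3 with a bond order of 1.63, beside C6-C4 with a bond order of 1.41. How far is that along the whole change? C2-C6 has made 49% of its change in bond order, and C11-C4 has made 39% of its change in bond order. The two forming bonds have made 44% of their change in bond order on average, with a synchronicity of 0.89 at the transition state. On the position of the saddle point, the blind forecast that the transition state would be central holds: the transition state is central.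

What remains is the question of cost, and that needs a convention for energies. Throughout, barriers are counted from the complex of the two partners; unless something else is named they are given in enthalpy, in the gas phase, at ωB97M-V/def2-TZVP//B3LYP-D3(BJ)/def2-SVP. Which pair of frontier orbitals stands closer across the two partners? The gap from the HOMO of partner A to the LUMO of partner B at B3LYP-D3(BJ)/def2-SVP, 7.1 eV, is larger than the gap from the HOMO of partner B to the LUMO of partner A at B3LYP-D3(BJ)/def2-SVP, 4.4 eV. Does charge actually pass between the partners on the way up? Partner A has taken up 0.14 e of charge at the transition state, and partner B has given up 0.14 e of charge at the transition state.

What does it take to bend each partner into shape? The electronic distortion energy of partner A at B3LYP-D3(BJ)/def2-SVP in the gas phase, 26.5 kcal/mol, is larger than that of partner B, 16.1 kcal/mol. What comes back once the bent partners meet? The answer is an electronic interaction energy of -24.5 kcal/mol between the two distorted partners at the transition state at B3LYP-D3(BJ)/def2-SVP in the gas phase.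

Is the step worth climbing at all? The two ends of the path differ by a reaction energy in enthalpy between the minima at the two ends of the path at ωB97M-V/def2-TZVP//B3LYP-D3(BJ)/def2-SVP in the gas phase that comes to -8.4 kcal/mol. Only the height is left to settle. One way of counting yields an 18.2 kcal/mol barrier in electronic energy above the separated molecules at B3LYP-D3(BJ)/def2-SVP in the gas phase. The figure that answers the question comes last, as a 26.7 kcal/mol barrier in enthalpy above the complex of the two partners at ωB97M-V/def2-TZVP//B3LYP-D3(BJ)/def2-SVP in the gas phase. The blind forecast of 27.0 kcal/mol for the barrier in enthalpy above the complex of the two partners at ωB97M-V/def2-TZVP//B3LYP-D3(BJ)/def2-SVP in the gas phase lies 0.3 kcal/mol over the calculated value and counts as a hit.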